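The nitrone `C=C/[CH:8]=[N+:2](/C)[O-:6]` has a vinyl group on its carbon C8, a methyl group on N2 and a formal negative charge on O6. The alkene `CO[C:3](C)=[CH2:5]` bears a methyl group and a methoxy group on C3, while C5 is a bare methylene end. In the second member, the alkene `C[C:3](CO)=[CH2:5]` has a hydroxymethyl group in place of the methoxy group on C3. Nothing else differs. The reaction as drawn for the methoxy member is `C=C/[CH:8]=[N+:2](/C)[O-:6].CO[C:3](C)=[CH2:5]>>C=C[C@H:8]1[N:2](C)[O:6][CH2:5][C@:3]1(C)OC`. Two bonds form, C8-C3 and O6-C5, and the new ring holds C8, N2, O6, C5 and C3. C8-N2 and C3-C5 each drop to a single bond. The varied group sits directly on C3, an atom of the new C8-C3 bond.

The forecaster reasoned that the methoxy group would make C5 the nucleophilic end of the alkene and C3 its electrophilic position. It reasoned that the nitrone would be polarised the opposite way, with O6 as the nucleophilic end and C8 as the electrophilic end. The forecaster concluded that the new bonds would pair nucleophile with nucleophile and electrophile with electrophile. It expected the strong donation of the methoxy group to fight the charge flow and push the barrier up. The hydroxymethyl group was thought to act as a weakly donating alkyl substituent with no such penalty. The forecaster argued that its hydroxyl hydrogen would also reach toward O6 and hold the partners together. It expected the hydroxymethyl member to have the lower barrier, and it guessed a definite size for the gap.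

What follows is electronic energy at ωB97M-V/def2-TZVP on geometries from B3LYP-D3(BJ)/def2-SVP in the gas phase, with each barrier counted from the separated molecules, wherever nothing else is named. The blind forecast that the hydroxymethyl member would have the lower barrier holds: the barrier in electronic energy above the separated molecules at ωB97M-V/def2-TZVP//B3LYP-D3(BJ)/def2-SVP in the gas phase for the methoxy member, 25.0 kcal/mol, is higher than that for the hydroxymethyl member, 18.9 kcal/mol. On the size of the difference, the blind forecast of 3.0 kcal/mol for the gap by which the hydroxymethyl member would lie below the other, both barriers taken in electronic energy above the separated molecules at ωB97M-V/def2-TZVP//B3LYP-D3(BJ)/def2-SVP in the gas phase, came out 3.1 kcal/mol too small. The barrier in electronic energy above the separated molecules at ωB97M-V/def2-TZVP//B3LYP-D3(BJ)/def2-SVP in the gas phase of the hydroxymethyl member lies 6.1 kcal/mol below that of the methoxy member.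

The transition states come next. By bond order is meant the Wiberg bond order in the IAO basis, by charge the IAO charge, at B3LYP-D3(BJ)/def2-SVP. The transition state is central in both members. The next question concerns C3, the atom that carries the varied group. The charge on C3 at the transition state of the hydroxymethyl member, -0.05 e, is more negative than that at the transition state of the methoxy member, 0.15 e. At C5, the methylene end of the alkene, the charge on C5 at the transition state of the methoxy member, -0.23 e, is more negative than that at the transition state of the hydroxymethyl member, -0.20 e. The two forming bonds are the next thing to inspect. O6-C5 and C8-C3 are about equally far along at the transition state of the methoxy member. The two members are about the same in the mean share of their change in bond order that the two forming bonds have made, the charge on C8, the charge on O6 and the synchronicity, all at the transition state.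

The step ends in the ring `C=C[C@H]1N(C)OC[C@]1(C)OC` for the methoxy member and in `C=C[C@H]1N(C)OC[C@]1(C)CO` for the hydroxymethyl member. The reaction energy in electronic energy between the separate, relaxed molecules of the two sides at ωB97M-V/def2-TZVP//B3LYP-D3(BJ)/def2-SVP in the gas phase for the methoxy member, -20.5 kcal/mol, is higher than that for the hydroxymethyl member, -26.9 kcal/mol. One comparison of the two barriers remains. The barrier in electronic energy above the separated molecules at B3LYP-D3(BJ)/def2-SVP in the gas phase for the methoxy member, 20.4 kcal/mol, is higher than that for the hydroxymethyl member, 14.2 kcal/mol.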